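Start with what hangs on the double bond in the drawing: `C[C:7](c1cccc(Cl)c1)=[CH2:6].C[C:10](=[O:5])[O:8][OH:1]>>C[C@@:7]1(c2cccc(Cl)c2)[CH2:6][O:1]1.C[C:10]([OH:5])=[O:8]`. The step drawn here, read from left to right, is an epoxidation of an alkene by a peracid (the Prilezhaev reaction). The alkene is `[CH2:6]=[C:7](C)c1cccc(Cl)c1`. Its C6 end is a plain methylene, carrying two hydrogens. Its C7 end carries a methyl group and a phenyl ring with a chlorine meta to the point of attachment. The oxidant is peracetic acid, `C[C:10](=[O:5])[O:8][OH:1]`. Its carbon C10 bears a methyl group and the carbonyl oxygen O5, and it is also bonded to O8. O8 is the inner oxygen of the peroxide link, and O1 is the end oxygen, which carries H1.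

Two molecules stand on the product side. One is `C[C@@:7]1(c2cccc(Cl)c2)[CH2:6][O:1]1`, with a three-membered ring of two carbons and one oxygen. The other is acetic acid, `C[C:10](=[O:8])[OH:5]`. The ring oxygen is O1, which leaves its partner O8: O1-O8 breaks, C6-O1 forms and C7-O1 forms. In the same step, C6-C7 drops to a single bond. H1 passes from O1 to O5: O1-H1 breaks and H1-O5 forms. At the acid carbon, C10-O5 drops to a single bond and O8-C10 rises to a double bond. O5 is now the hydroxyl oxygen of the acid and O8 its carbonyl oxygen. The product drawing gives C7 a defined configuration, with the methyl group, the aryl ring, C6 and O1 as its four neighbours.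

A reaction energy is the difference between the separate, relaxed molecules of the two sides; one set of geometries, optimised at B3LYP-D3(BJ)/def2-SVP, serves both levels; electronic energies in the gas phase are used throughout. This step's reaction energy is -53.5 kcal/mol at M06-2X/def2-TZVP and -50.6 kcal/mol at ωB97M-V/def2-TZVP; that is a shift of +2.9 kcal/mol. Among the 503 steps counted for this class, the median shift is +3.1 kcal/mol, with eight of ten between +2.5 kcal/mol and +3.8 kcal/mol; this step is among those counted and lies inside that span. As to a further step of the class, add 3.1 kcal/mol to the value at M06-2X/def2-TZVP, and the result estimates its reaction energy at ωB97M-V/def2-TZVP, give or take 0.7 kcal/mol (how far the span above reaches from its median); what the margin covers is the shift's spread among the counted steps, not the error of either level. Worked on this step, -53.5 kcal/mol plus 3.1 kcal/mol makes -50.4 kcal/mol, against -50.6 kcal/mol at ωB97M-V/def2-TZVP, a gap of 0.2 kcal/mol, inside the margin.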